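In `O=[c:1]1[o:6][c:8](-c2ccncc2)[n:2][s:3]1>>O=[C:1]=[O:6].c1cc([C:8]#[N+:2][S-:3])ccn1` the bonds that have to be broken are C8-O6 and S3-C1, and no new bond between separate atoms has to be made. The reactant `O=[c:1]1[o:6][c:8](-c2ccncc2)[n:2][s:3]1` is a five-membered ring of C1, O6, C8, N2 and S3 as drawn. C1 carries an exocyclic carbonyl oxygen and is joined to O6 and S3. C8 is joined to O6, to N2 by a double bond, and to a six-membered ring of five carbons and one nitrogen through the ring carbon opposite that nitrogen. N2 is joined to S3, and this nitrogen-sulfur bond stands on both sides of the equation. The two bonds to be broken share no atom: they lie on either side of the C1-O6 unit, so cutting both splits the ring into two fragments. One fragment holds C1, O6 and the exocyclic oxygen, and it is carbon dioxide, `O=[C:1]=[O:6]`. The other holds C8, N2 and S3 with the six-membered ring still on C8, and it is the nitrile sulfide `[S-:3][N+:2]#[C:8]c1ccncc1`. The bonding at the remaining atoms then has to be made good. With S3 gone from C1, C1-O6 rises to a double bond. With O6 gone from C8, C8-N2 rises to a triple bond. N2 then bears a formal positive charge and S3 a formal negative one, the fragment as a whole is neutral, and the six-membered ring is drawn unchanged on both sides. How high is the barrier to this fragmentation? Energies are electronic, at B3LYP-D3(BJ)/def2-SVP; the barrier is counted from the minimum at the reactant end of the path; each number in a solvent rests on single points at the gas-phase geometries and is set against the gas phase; 0.5 kcal/mol or less counts as about the same. For this fragmentation the calculation finds a barrier of 34.8 kcal/mol in the gas phase. With the conductor-like model, acetonitrile lowers the barrier by 0.5 kcal/mol; toluene lowers it by 0.2 kcal/mol: both count as about the same as in the gas phase. With SMD, acetonitrile lowers the barrier by 1.0 kcal/mol; toluene lowers it by 0.6 kcal/mol. For each solvent the two continuum models, the conductor-like one and SMD, give barriers within 0.5 kcal/mol of each other. Charges are IAO charges. The labelled atoms are the ring atoms C1, O6, C8, N2 and S3 as drawn; C8-O6 and S3-C1 break there, C8-N2 rises to a triple bond and C1-O6 rises to a double bond. At the transition state the labelled atoms bear 0.20 e less charge, signs aside, than at the reactant end of the path. In every 100 steps computed alike whose labelled atoms bear over 0.10 e less charge, signs aside, at the transition state, acetonitrile in the conductor-like model lowers the barrier in 30, raises it in 35 and leaves it about the same in 35: this step belongs to the 35 with about the same barrier; in SMD acetonitrile lowers this step's barrier. This step's gas-phase barrier is better taken from ωB97M-V/def2-TZVP, which on the same geometries gives 43.1 kcal/mol.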